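Start with what is drawn. Here is the azide, `COC[N:6]=[N+:5]=[N-:4]`: N6 carries a methoxymethyl group, N5 sits in the middle of the chain, and N4 at the other end carries no group at all. Here is its partner, `Fc1ccccc1[C:2]#[CH:1]`: C2 carries a benzene ring with a fluorine right beside the point of attachment, and C1 carries a hydrogen. You see that each partner has one end with a group and one end without.

What can these two do? Lay the ends of the azide onto the two carbons and a five-membered ring closes, with two new carbon-nitrogen bonds. But which end goes to which carbon? You have two ways. On the substituted carbon at substituted nitrogen path, N6-C2 forms and N4-C1 forms, as drawn here: `COC[N:6]=[N+:5]=[N-:4].Fc1ccccc1[C:2]#[CH:1]>>COC[n:6]1[n:5][n:4][cH:1][c:2]1-c1ccccc1F`. That product has the two groups on neighbouring ring atoms. On the substituted carbon at terminal nitrogen path, N6-C1 forms and N4-C2 forms, and you arrive at `COC[n:6]1[cH:1][c:2](-c2ccccc2F)[n:4][n:5]1`, where C1 stands between the two groups.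

What would you guess from the drawings alone? The forecaster reasoned that neither partner would be strongly polarized, and that the choice would come down to a mild mix of effects. The forecaster reasoned that the substituted carbon at substituted nitrogen path would bring the fluorinated ring and the methoxymethyl group side by side. It reasoned that the ring would have to twist out of plane there, and that the twist would cost some conjugation and raise the barrier. The forecaster argued that the other path would keep those two groups across the ring from each other. It mistook N4 for the more nucleophilic nitrogen, which in an azide is the substituted one, here N6, and it thought that C2 would be the more electron-poor carbon. The forecaster expected that the substituted carbon at terminal nitrogen path would have the lower barrier. It also guessed a figure for the gap between the two barriers.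

The level here is ωB97M-V/def2-TZVP//B3LYP-D3(BJ)/def2-SVP in the gas phase and the kind of energy electronic energy, save where another is named; a barrier is measured from the separated molecules. The blind forecast that the substituted carbon at terminal nitrogen path would have the lower barrier does not hold: the barrier in electronic energy above the separated molecules at ωB97M-V/def2-TZVP//B3LYP-D3(BJ)/def2-SVP in the gas phase on the substituted carbon at terminal nitrogen path, 19.6 kcal/mol, is higher than that on the substituted carbon at substituted nitrogen path, 17.4 kcal/mol. As for the size of that gap, the blind forecast of 1.5 kcal/mol for the gap by which the substituted carbon at terminal nitrogen path would lie below the other, both barriers taken in electronic energy above the separated molecules at ωB97M-V/def2-TZVP//B3LYP-D3(BJ)/def2-SVP in the gas phase, came out 3.7 kcal/mol too large.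

Where does this leave the two paths? The substituted carbon at substituted nitrogen path is favoured over the substituted carbon at terminal nitrogen path, of the paths computed. In the calculation, the barrier in electronic energy above the separated molecules at ωB97M-V/def2-TZVP//B3LYP-D3(BJ)/def2-SVP in the gas phase of the substituted carbon at terminal nitrogen path lies 2.2 kcal/mol above that of the substituted carbon at substituted nitrogen path. And what about the products? The reaction energy in electronic energy between the separate, relaxed molecules of the two sides at ωB97M-V/def2-TZVP//B3LYP-D3(BJ)/def2-SVP in the gas phase on the substituted carbon at terminal nitrogen path, -77.0 kcal/mol, is lower than that on the substituted carbon at substituted nitrogen path, -74.7 kcal/mol.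

Now go along each path to its transition state. The reacting atoms form a ring of five atoms at the transition state of the substituted carbon at substituted nitrogen path. You need one convention for what comes next: charges are IAO charges and bond orders are Wiberg bond orders in the IAO basis, at B3LYP-D3(BJ)/def2-SVP. How far along are the two paths at that point? The transition state is early in both paths. What do they share? The two paths are about the same in the mean share of their change in bond order that the two forming bonds have made and the charge on N4, all at the transition state.

Now look at what differs. How evenly do the two new bonds take shape? The synchronicity at the transition state of the substituted carbon at substituted nitrogen path, 0.90, is larger than that at the transition state of the substituted carbon at terminal nitrogen path, 0.84. Next, take the charge on the nitrogen that carries the methoxymethyl group. The charge on N6 at the transition state of the substituted carbon at terminal nitrogen path, -0.21 e, is more positive than that at the transition state of the substituted carbon at substituted nitrogen path, -0.24 e. Then turn to the two carbons of the former triple bond. Here you find -0.02 e on C2 at the transition state of the substituted carbon at substituted nitrogen path and -0.20 e on C1. Across the fork you find -0.05 e on C2 at the transition state of the substituted carbon at terminal nitrogen path and -0.18 e on C1.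

Finally, take the level that gave the geometries. The barrier in electronic energy above the separated molecules at B3LYP-D3(BJ)/def2-SVP in the gas phase on the substituted carbon at substituted nitrogen path, 11.4 kcal/mol, is lower than that on the substituted carbon at terminal nitrogen path, 13.8 kcal/mol.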